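Look at the drawing and you find two carbonyl carbons on one nitrogen: `O=[C:3](O)[NH:7][CH:9]=[O:5]>>[H]/[N:7]=[CH:9]/[O:5][C:3](=O)O`. A carbon-oxygen bond forms, a carbon-nitrogen bond breaks, a carbon-nitrogen single bond becomes a double bond and a carbon-oxygen double bond becomes a single bond: this pattern the step shares with the other members of its class, steps that start from one molecule, all from two public data sets, all recomputed alike. The class takes in which changing bonds share an atom and leaves out all else in a structure; in size the members go up to 10 non-hydrogen atoms. What sits on each reacting atom? C3 is the carbon of an acid group: it bears a carbonyl oxygen and a hydroxyl group, and its third bond runs to N7. N7 carries one hydrogen and stands between C3 and C9. C9 is a formyl carbon, with its own hydrogen and a double bond to O5. You are looking, then, at a carbamic acid whose nitrogen bears a formyl group. Which bond breaks? N7-C3 breaks, and that parts C3 from the nitrogen. Where does C3 find its new partner? On O5, the oxygen of the formyl group: C3-O5 forms. And what about the two bonds between? N7-C9 rises to a double bond, and C9-O5 drops to a single bond. At the saddle point, C3, N7, C9 and O5 form a ring of four atoms. What is new in the product? O5 now bridges C9 and C3, and N7 is an imine nitrogen, bearing one hydrogen and double-bonded to C9. Gas phase, electronic energies, barriers from the minimum at the reactant end of the path; the geometries come from B3LYP-D3(BJ)/def2-SVP. -2.8 kcal/mol: by so much this step's barrier moves from B3LYP-D3(BJ)/def2-SVP, 48.3 kcal/mol, to ωB97M-V/def2-TZVP, 45.5 kcal/mol. That move has a median of -1.3 kcal/mol in its class (122 steps computed alike) and runs from -2.6 kcal/mol to +2.0 kcal/mol in eight of ten: this step lies under the lower end of that span. A median move of -1.3 kcal/mol is less than the scatter around it: the allowance counts for more than the median; for a next step computed alike expect the barrier at ωB97M-V/def2-TZVP within 3.3 kcal/mol of its barrier at B3LYP-D3(BJ)/def2-SVP plus the class's median: eight of ten or more of the counted steps lay inside. With nothing added this step's barriers at B3LYP-D3(BJ)/def2-SVP and at ωB97M-V/def2-TZVP lie 2.8 kcal/mol apart; the sum with the median, 47.0 kcal/mol, is 1.5 kcal/mol off, within the allowance; the allowance is the greater distance from the median to an end of the span, so a step past the end nearer the median may still lie within it. This step belongs to the 122 steps counted.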